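`C[CH:5]=[CH2:2].C=[C:1](C)[CH:9](N)[OH:4]`

One carbon, C9, carries an amino group, a hydroxyl group and an isopropenyl group, and the partner of this molecule is propene: `C[CH:5]=[CH2:2].C=[C:1](C)[CH:9](N)[OH:4]>>N[CH:9]=[O:4].C=[C:1](C)[CH:5](C)[CH3:2]`. A class means here the same pattern of bonds that form, break or change their order, between the same elements; its members are steps of two public data sets, computed anew.

Take the two molecules in turn. In propene, `[CH2:2]=[CH:5]C`, the double bond runs between C5 and C2. C5 bears a methyl group and one hydrogen, and C2 is a methylene end with two hydrogens. The second molecule, `C=[C:1](C)[CH:9](N)[OH:4]`, is built around C9, which bears the nitrogen of the amino group, O4, one hydrogen and C1. O4 carries H4, the hydrogen of the hydroxyl group. C1 is an alkene carbon: it bears a methyl group and a double bond to a methylene end, and that double bond stands unchanged on both sides of the drawn reaction. Neither molecule has a ring or a formal charge.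

Six bonds change. Two bonds form, H4-C2 and C1-C5. Two bonds break, O4-H4 and C9-C1. C9-O4 rises to a double bond, and C5-C2 drops to a single bond. At the saddle point the reacting atoms C9, C1, C5, C2, H4 and O4 form a ring of six atoms.

Two molecules come out. One is formamide, `N[CH:9]=[O:4]`, in which C9 bears the amino group, one hydrogen and a double bond to O4. The other is the alkene `C=[C:1](C)[CH:5](C)[CH3:2]`, whose new carbon-carbon bond is C1-C5; C5 there bears a methyl group, one hydrogen and C2, and C2 is now a methyl group that holds the former H4.

The geometries come from B3LYP-D3(BJ)/def2-SVP; the barriers, electronic energies in the gas phase, count from the separated molecules. -8.7 kcal/mol: by so much this step's barrier moves from B3LYP/def2-SVP, 62.7 kcal/mol, to B3LYP-D3(BJ)/def2-SVP, 54.0 kcal/mol. The class's own record, 68 steps computed alike: a median move of -6.6 kcal/mol, eight of ten from -8.1 kcal/mol to -5.6 kcal/mol: this step lies under the lower end of that span. For a next step of this class computed alike: add the class's median to the barrier at B3LYP/def2-SVP and allow for 1.5 kcal/mol: in eight of ten or more of these steps the sum lay that near the barrier at B3LYP-D3(BJ)/def2-SVP. On this step itself 62.7 kcal/mol with the median added gives 56.1 kcal/mol, 2.1 kcal/mol from the 54.0 kcal/mol at B3LYP-D3(BJ)/def2-SVP: outside that allowance; taken as it is, the barrier at B3LYP/def2-SVP misses that at B3LYP-D3(BJ)/def2-SVP by 8.7 kcal/mol; this step is itself among the 68 steps counted.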